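The question: for `CC[C@@H:2](O)[C:1]#[N:4]>>CC[C@@H:2](O)[N+:4]#[C-:1]`, with C2-N4 to be made and C2-C1 to be broken, what barrier does the step have?

In this step a carbon-nitrogen bond forms and a carbon-carbon bond breaks; the steps of its class, steps that start from one molecule, taken from two public data sets and computed anew, all share this pattern of bonds between the same elements. The class takes in which changing bonds share an atom and leaves out all else in a structure; in size the members go up to 10 non-hydrogen atoms.

The reactant `CC[C@@H:2](O)[C:1]#[N:4]` is a nitrile with one stereocentre, C2. This carbon carries four different substituents: a hydrogen, a hydroxyl group, an ethyl group and the cyano group, which is attached through C1. C1 has two neighbours, C2 on one side and N4 on the other, the latter joined to it by a triple bond. N4 is terminal, with C1 as its only neighbour, and neither C1 nor N4 bears a formal charge. The reacting atoms form an open chain of three, with C1 in the middle. C2 is the atom shared by both changing bonds, so the step exchanges one neighbour of C2 for another. In the step, C2-C1 breaks and C2-N4 forms. The product `[C-:1]#[N+:4][C@H:2](O)CC` is an isocyanide. Through the new bond, N4 has carbon neighbours on both sides and bears a formal positive charge, while C1 is now terminal, bonded to N4 alone, and bears a formal negative charge.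

In this class one molecule passes through the saddle point; its barriers here are measured from the minimum at the reactant end of the path, at B3LYP-D3(BJ)/def2-SVP, on that level's own geometries and harmonic frequencies, the gas ideal at 1 atm, 298.15 K. A Gibbs free energy of activation adds to the electronic barrier the changes in zero-point energy, thermal enthalpy and, times minus the temperature, entropy. A correction of -1.7 kcal/mol leads from this step's barrier of 54.1 kcal/mol in electronic energy to 52.4 kcal/mol in free energy. The entropy term alone comes to -0.1 kcal/mol: a single molecule keeps its translation and nearly all its rotation on the way to the saddle point. Over 250 counted steps of the class: a median correction of -2.0 kcal/mol, -3.3 kcal/mol to -1.3 kcal/mol for four in five; this step's correction lies inside that range. An estimate for a further step of the class: its electronic barrier with 2.0 kcal/mol taken off, give or take 1.3 kcal/mol; at least four counted steps in five bear that out. The rule's answer for this step is 52.1 kcal/mol, the calculated barrier 52.4 kcal/mol; they part by 0.3 kcal/mol: inside the margin.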